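The forecaster had the two drawn structures, the list of bonds that change, and nothing else: no geometry, no energy, no bond order. The starting material is `C[C:1](=O)[CH:4](O)N[C:6](N)=[O:8]`, an open chain in which the acetyl carbon C1 is bonded to C4, the carbon that carries the hydroxyl group. C4 is joined through a nitrogen to C6, the carbon of the urea unit, and C6 carries the double-bonded oxygen O8 and an amino group. The product is `C[C:1](=O)[O:8][C:6]1(N)N[CH:4]1O`. Reading one drawing against the other, C4-C1 breaks, C1-O8 forms and C4-C6 forms, so a ring closes from C4, the nitrogen and C6. In the drawing C6-O8 drops to a single bond. The acetyl group ends up on oxygen, and the chain has become a three-membered ring with a hydroxyl group on one ring carbon and an amino group plus the acetoxy group on the other.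

From these drawings the forecaster reasoned that cutting a carbon-carbon bond to an acyl group should be costly. It thought that the product would lie above the open chain in energy. The forecaster judged that O8 could attack C1 well enough, but that the shape needed to bring O8 to C1 while C4 swings toward C6 would be contorted. A high barrier was therefore expected. The forecaster argued that a transition state leading to such a product should look like the product. It pictured the acyl carbon as shared between the carbon it leaves and the oxygen it goes to, and it expected the two bonds to C1 to be of roughly equal length there.

Now to the calculation. At the saddle point the reacting atoms C1, C4, C6 and O8 form a ring of four atoms, and the path runs in one stage. The bond that has to go starts as C4-C1 measuring 1.55 Å at the reactant end of the path. The optimised saddle point has C4-C1 measuring 2.14 Å at the transition state. The forecast of 2.05 Å for C4-C1 was 0.09 Å too short, which counts as a hit. The other bond to the acetyl carbon is the one to oxygen, and here the geometry shows C1-O8 measuring 1.57 Å, on the way to C1-O8 measuring 1.38 Å at the product end of the path. On that distance, the blind forecast of 1.95 Å for C1-O8 at the transition state was 0.38 Å too long. The two bonds to C1 thus differ more in length there than the forecaster expected. The ring-closing contact appears as C4-C6 measuring 1.90 Å, against C4-C6 measuring 1.48 Å at the product end of the path.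

Lengths tell only part of how things stand, and bond orders give a second view; by bond order is meant the Wiberg bond order in the IAO basis, by charge the IAO charge, at B3LYP-D3(BJ)/def2-SVP. Among the two forming bonds, the bond order of C4-C6 at the transition state, 0.33, is smaller than that of C1-O8, 0.65. The old double bond of the urea unit appears as C6-O8 with a bond order of 1.13 at the transition state. In terms of progress, C4-C1 has covered 63% of the way to its product bond order, and C1-O8 has covered 64% of the way to its product bond order. For the ring closure, C4-C6 has covered 36% of the way to its product bond order. Over the whole set, the three forming and breaking bonds have made 54% of their change in bond order on average. As to where that puts the saddle point along the path, the blind forecast that the transition state would be late does not hold: this is a central transition state.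

What remains is the cost. For all energies here, the level is ωB97M-V/def2-TZVP//B3LYP-D3(BJ)/def2-SVP in the gas phase and the energies are given in electronic energy, unless something else is named; a barrier is counted from the minimum at the reactant end of the path. The product end comes out with a reaction energy of 35.3 kcal/mol in electronic energy between the minima at the two ends of the path at ωB97M-V/def2-TZVP//B3LYP-D3(BJ)/def2-SVP in the gas phase. The climb to the saddle point is an 80.5 kcal/mol barrier in electronic energy above the minimum at the reactant end of the path at ωB97M-V/def2-TZVP//B3LYP-D3(BJ)/def2-SVP in the gas phase. The blind forecast of 57.0 kcal/mol for the barrier in electronic energy above the minimum at the reactant end of the path at ωB97M-V/def2-TZVP//B3LYP-D3(BJ)/def2-SVP in the gas phase was 23.5 kcal/mol too low.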